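`C=C[N:3]=[N+:6]=[N-:7].c1cc([C:4]#[CH:9])co1`

One group changes between the two azides, the group on N3: vinyl in `C=CN=[N+]=[N-]`, methoxymethyl in `COCN=[N+]=[N-]`. Everything else stays put, including the partner `[CH:9]#[C:4]c1ccoc1`, whose triple bond joins C9, the terminal carbon, to C4, the carbon carrying the furan ring. The vinyl reaction as drawn: `C=C[N:3]=[N+:6]=[N-:7].c1cc([C:4]#[CH:9])co1>>C=C[n:3]1[n:6][n:7][c:4](-c2ccoc2)[cH:9]1`. The methoxymethyl reaction carries the same labels. Two bonds form, N3-C9 and N7-C4, and the product holds a five-membered ring of N3, N6, N7, C4 and C9. N3 and N7 are the two ends of the azide, with N6 between them. Note on placement: the swapped group is attached directly to N3, an atom that gains a bond.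

Open questions for this pair. What happens to the barrier? Does the bond at N3 change its length between the members, and does the bond at N7? Within each transition state, is one new bond further along than the other? Where does each reaction end?

Barriers come first, with the convention written down once: unless the sentence names something else, read every energy as electronic energy at ωB97M-V/def2-TZVP on geometries from B3LYP-D3(BJ)/def2-SVP in the gas phase and every barrier as measured from the separated molecules. From the vinyl member to the methoxymethyl member the barrier in electronic energy above the separated molecules at ωB97M-V/def2-TZVP//B3LYP-D3(BJ)/def2-SVP in the gas phase goes down by 1.4 kcal/mol, from 20.6 kcal/mol to 19.2 kcal/mol.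

Now the two saddle points, with one convention to keep in mind for anything on how far a bond has come: bond orders are Wiberg bond orders in the IAO basis, at B3LYP-D3(BJ)/def2-SVP. The swapped group stands on N3. The bond to look at now is N3-C9. The optimised structures have an N3-C9 distance of 2.19 Å at the transition state of the vinyl member and an N3-C9 distance of 2.16 Å at the transition state of the methoxymethyl member. Then N7-C4, at the opposite end of the azide. N7-C4 at the transition state of the vinyl member, 2.21 Å, is shorter than that bond at the transition state of the methoxymethyl member, 2.25 Å.

Next, the two distances inside one structure. N3-C9 at the transition state of the vinyl member, 2.19 Å, and N7-C4, 2.21 Å, are about the same. In the other structure, N7-C4 at the transition state of the methoxymethyl member, 2.25 Å, is longer than N3-C9, 2.16 Å. And how far has each bond come, as opposed to its raw distance? At the transition state of the vinyl member, N3-C9 and N7-C4 are about equally far along, and N3-C9 and N7-C4 are about equally far along at the transition state of the methoxymethyl member. The two members are about the same in the mean share of their change in bond order that the two forming bonds have made and the synchronicity, all at the transition state. For the position on the path, the transition state is early in both members.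

The path ends at the ring, `C=Cn1cc(-c2ccoc2)nn1` for vinyl and `COCn1cc(-c2ccoc2)nn1` for methoxymethyl. The reaction energy in electronic energy between the separate, relaxed molecules of the two sides at ωB97M-V/def2-TZVP//B3LYP-D3(BJ)/def2-SVP in the gas phase for the vinyl member, -72.3 kcal/mol, is higher than that for the methoxymethyl member, -74.7 kcal/mol.

Final entry for these notes, the barriers from the geometry optimisations: the barrier in electronic energy above the separated molecules at B3LYP-D3(BJ)/def2-SVP in the gas phase for the vinyl member, 14.2 kcal/mol, and that for the methoxymethyl member, 13.3 kcal/mol, are about the same.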